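`COC[C@@H:2]([CH:8]=[CH2:6])[N+:4](C)(C)[O-:1]>>COC/[CH:2]=[CH:8]\[CH2:6][O:1][N:4](C)C`

`COC(OC)[C@H:2]([CH:8]=[CH2:6])[N+:4](C)(C)[O-:1]>>COC(OC)/[CH:2]=[CH:8]\[CH2:6][O:1][N:4](C)C`

Taken from left to right as drawn, each of the two reactions is a [2,3]-Meisenheimer rearrangement of an allylic amine oxide.

One group separates the two reactions: C2 bears a methoxymethyl group in the methoxymethyl member and a dimethoxymethyl group in the dimethoxymethyl member, whose carbon attached to C2 holds two methoxy groups in place of one. On the left-hand side of each reaction stands an amine oxide: N4 carries a positive formal charge, O1 a negative formal charge, and C2 joins N4 to a vinyl unit, with C8 doubly bonded to the terminal carbon C6. On the right-hand side stands an open chain without formal charges, in which O1 links N4 to C6. In both reactions the C6-O1 bond forms and the C2-N4 bond breaks; C8-C2 rises to a double bond and C6-C8 drops to a single bond. The changed group is bound to C2 on both sides, directly on an atom whose bonds change: a stereocentre on the left-hand side, an alkene carbon on the right-hand side. Its methoxy oxygens stand one carbon away from C2.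

Lower means more negative or less positive, and a lower member is named only where the two differ by more than 1.0 kcal/mol; only the level changes; the reaction energies stay electronic and in the gas phase; reactants and products keep the structures optimised at B3LYP-D3(BJ)/def2-SVP, at whichever level their energy is computed; for both members the reaction energy is taken between the reactant and the product, each at its lowest located minimum, right-hand side less left-hand side.

The methoxymethyl member has a reaction energy of -15.1 kcal/mol at B3LYP/def2-SVP, the dimethoxymethyl member one of -18.8 kcal/mol: a difference of 3.7 kcal/mol, and the dimethoxymethyl member lies lower.

At B3LYP-D3(BJ)/def2-SVP the reaction energy of the methoxymethyl member is -13.0 kcal/mol and that of the dimethoxymethyl member -16.1 kcal/mol: the dimethoxymethyl member is lower in reaction energy by 3.1 kcal/mol.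

The dimethoxymethyl member's reaction energy less the methoxymethyl member's equals the energy of an exchange on paper, in which the dimethoxymethyl member's reaction runs forwards and the methoxymethyl member's backwards.

The shifts from B3LYP/def2-SVP to B3LYP-D3(BJ)/def2-SVP are +2.1 kcal/mol (the methoxymethyl member) and +2.7 kcal/mol (the dimethoxymethyl member); that takes the difference from -3.7 kcal/mol to -3.1 kcal/mol: a change of 0.6 kcal/mol.

In this class, where 128 pairs of 81 reactions are counted, 0.6 kcal/mol is the median size of a difference's change, 2.2 kcal/mol that of a reaction energy's shift; in eight pairs out of ten the change is 1.2 kcal/mol or less; a lower member can be named at B3LYP/def2-SVP in 86 pairs: at B3LYP-D3(BJ)/def2-SVP the same member is lower in 72, the other in none, and the call is too close in 14; this pair was itself counted for the class.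

On a further pair from this class, estimate the difference at B3LYP-D3(BJ)/def2-SVP by the one at B3LYP/def2-SVP; eight times out of ten the two lie within 1.2 kcal/mol; the lower member stays the lower in 72 of 86 pairs that can be ranked; single reaction energies are shifted at least twice as much, 2.2 kcal/mol against 0.6 kcal/mol in the median; agreement between the two settings is counted; the accuracy of either level is a separate matter.

This pair's own difference changes by 0.6 kcal/mol between the two settings, within the rule's 1.2 kcal/mol; the dimethoxymethyl member stays the lower member, at B3LYP/def2-SVP and at B3LYP-D3(BJ)/def2-SVP.

How often such an estimate holds was counted on some computed cases of the class; for further cases it may hold less often.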